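Bonds to make and break, by label, in `[C@@H]12[C@H]3N1[C@@H:4]([CH2:1]2)[C@H:3]3[OH:7]>>[H][H].[C@@H]12[C@H]([CH:3]=[O:7])N1[CH:4]=[CH:1]2`: H7-H1 forms, while C1-H1, C3-C4 and O7-H7 break. This step is classed by the bonds that change in it: a hydrogen-hydrogen bond forms, a carbon-carbon bond breaks, a carbon-hydrogen bond breaks, a hydrogen-oxygen bond breaks, a carbon-carbon single bond becomes a double bond and a carbon-oxygen single bond becomes a double bond; the other members are steps that start from one molecule, taken from two public data sets and computed anew, that share this pattern. For the class it counts which bonds change and which of them share an atom, nothing else in the molecule; no member has more than 8 non-hydrogen atoms. The reactant, `[OH:7][C@H:3]1[C@H]2[C@H]3[CH2:1][C@@H:4]1N23`, is a tricyclic alcohol with seven non-hydrogen atoms: five carbons, one nitrogen and the oxygen O7. Its nitrogen is shared by a three-membered ring and two four-membered rings, and it is bonded to C4 and to two unlabelled ring carbons. C4 is a ring carbon with one hydrogen, bonded to the nitrogen, to C1 and to C3. C1 is a methylene carbon between C4 and one unlabelled ring carbon, and H1 is one of its two hydrogens. C3 carries one hydrogen and the hydroxyl group, O7 with H7, and its other ring bond goes to the unlabelled carbon that is not joined to C1. At the saddle point the six reacting atoms form a ring: O7, H7, H1, C1, C4 and C3. The products are molecular hydrogen, `[H][H]`, and `[O:7]=[CH:3][C@H]1[C@H]2[CH:1]=[CH:4]N21`. C1-C4 rises to a double bond in a four-membered ring with the nitrogen, and C1 and C4 now bear one hydrogen each. O7-C3 rises to a double bond. C3 is now the carbon of an aldehyde group on the three-membered ring. On geometries from B3LYP-D3(BJ)/def2-SVP throughout: electronic energies in the gas phase, with barriers from the minimum at the reactant end of the path. -0.3 kcal/mol: by so much this step's barrier moves from M06-2X/def2-TZVP, 88.8 kcal/mol, to ωB97M-V/def2-TZVP, 88.5 kcal/mol. Among the 42 steps of its class computed alike the median move is +0.2 kcal/mol; between -1.0 kcal/mol and +0.6 kcal/mol lie eight of ten: this step lies inside that span. In the median the class hardly moves, by +0.2 kcal/mol: what matters is the allowance; take the barrier at M06-2X/def2-TZVP of a next step computed alike and add the median of its class; the barrier at ωB97M-V/def2-TZVP should lie within 1.2 kcal/mol of that: it held in eight of ten or more of these steps. For this step the sum of 88.8 kcal/mol and the median is 89.0 kcal/mol; the barrier at ωB97M-V/def2-TZVP is 88.5 kcal/mol, 0.5 kcal/mol away, within the allowance; without the median the distance is 0.3 kcal/mol; here the barrier at M06-2X/def2-TZVP taken as it is lies nearer than the sum. This step belongs to the 42 steps counted.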